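Student: Which atoms of this ring change their bonds when it comes apart?

Tutor: Start with the groups on and next to the reacting atoms in `CC(C)(C)[C:6]1=[CH:2][CH2:8][O:5][S@@:3](=O)[CH2:7]1>>CC(C)(C)[C:6]([CH:2]=[CH2:8])=[CH2:7].O=[S:3]=[O:5]`. As drawn, from left to right, this step is a retro-hetero-Diels-Alder loss of sulfur dioxide from a sultine to a diene. The left side is one molecule, a ring of six atoms. C6 carries a tert-butyl group and a double bond to C2, which bears one hydrogen. C7 and C8 are methylene carbons: C7 stands between C6 and S3, and C8 stands between C2 and O5. S3 is a stereocentre, bonded to C7 and O5 and carrying an oxygen outside the ring by a double bond. The right side has two molecules. One is the open-chain diene `[CH2:8]=[CH:2][C:6](=[CH2:7])C(C)(C)C`, built from the four carbons C6, C2, C8 and C7, with C7 and C8 as its methylene ends. The other is `O=[S:3]=[O:5]`, which holds S3, O5 and the oxygen from outside the ring. C7-S3 breaks, and C8-O5 breaks. C7-C6 rises to a double bond. C2-C8 rises to a double bond. O5-S3 rises to a double bond. C6-C2 drops to a single bond. Every bond on the right joins two atoms already bonded on the left, and what is new there is the double bonds.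

The geometries come from B3LYP-D3(BJ)/def2-SVP and stay the same at both levels; the energies are electronic, in the gas phase; each reaction energy is taken between the separate, relaxed molecules of the two sides. From B3LYP/def2-SVP to B3LYP-D3(BJ)/def2-SVP this step's reaction energy goes from 12.7 kcal/mol to 19.4 kcal/mol; that is a shift of +6.7 kcal/mol. Among the 326 steps counted for this class, the median shift is +7.7 kcal/mol, with eight of ten between +6.0 kcal/mol and +8.9 kcal/mol; this step is among those counted and lies inside that span. With a further step of this class in hand, the reaction energy at B3LYP-D3(BJ)/def2-SVP is estimated as the one at B3LYP/def2-SVP plus 7.7 kcal/mol, allowing 1.7 kcal/mol (how far that span reaches from its median); that margin is on the change of level alone. Worked on this step, 12.7 kcal/mol plus 7.7 kcal/mol makes 20.4 kcal/mol; the value computed at B3LYP-D3(BJ)/def2-SVP is 19.4 kcal/mol; the two values lie 1.0 kcal/mol apart, inside the margin. Oxidised sulfur needs a larger basis than def2-SVP. This step's reaction energy is better taken from ωB97M-V/def2-TZVP, which on the same geometries gives +12.4 kcal/mol.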